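How high is the barrier for `Br[c:3]1nc[cH:1][n:8][n:9]1.c1ccc(CC[C:4]#[CH:5])cc1>>Br[c:3]1nc[cH:1][cH:5][c:4]1CCc1ccccc1.[N:8]#[N:9]`, and how far does that number differ from one level of theory to the next?

Start with the bonds. C3-C4 and C1-C5 form, and C3-N9 and N8-C1 break. Now look at the partners. The molecule `Br[c:3]1nc[cH:1][n:8][n:9]1` is a six-membered ring with three nitrogens. In it, N8 and N9 are neighbours, and C3 carries the bromine. In `[CH:5]#[C:4]CCc1ccccc1`, C4 carries the chain that ends in the phenyl ring, and C5 carries the hydrogen. The atoms N8 and N9 leave as `N#N`. The other product, `Brc1ncccc1CCc1ccccc1`, has a six-membered ring with one nitrogen, and the bromine stays on that ring.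

As drawn, from left to right, this step is a Diels-Alder reaction of a triazine or pyridazine with an alkyne in which dinitrogen leaves in the same kinetic step. From the saddle point the path followed at this level leads down to the aromatic ring and dinitrogen and passes the bicyclic adduct's geometry without stopping at a minimum.

The saddle point of this step and the minima on both sides were optimised at B3LYP-D3(BJ)/def2-SVP in the gas phase. Every other level here is a single point on those geometries. That leaves three questions. What barrier does the geometry's own level give? What do the other levels give on those same geometries? And how far does each of them stand from the first value?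

Unless something else is named, an energy here is an electronic energy at B3LYP-D3(BJ)/def2-SVP in the gas phase and a barrier is counted from the separated molecules. For the geometry's own level, the calculation has a barrier of 16.6 kcal/mol above the separated molecules, in electronic energy at B3LYP-D3(BJ)/def2-SVP in the gas phase.

Take the single points in turn, beginning with the two that stay with the functional of the geometry's own level. The first of them comes to a barrier of 28.3 kcal/mol above the separated molecules, in electronic energy at B3LYP/def2-SVP//B3LYP-D3(BJ)/def2-SVP in the gas phase. Next stands a barrier of 15.8 kcal/mol above the separated molecules, in electronic energy at B3LYP-D3(BJ)/6-31G(d)//B3LYP-D3(BJ)/def2-SVP in the gas phase. Third in the row, the step has a barrier of 17.2 kcal/mol above the separated molecules, in electronic energy at PBE0-D3(BJ)/def2-TZVP//B3LYP-D3(BJ)/def2-SVP in the gas phase. The remaining single point yields a barrier of 20.6 kcal/mol above the separated molecules, in electronic energy at ωB97X-D/def2-SVP//B3LYP-D3(BJ)/def2-SVP in the gas phase.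

What about the whole step, from the molecules on the left to the molecules on the right? The geometry's own level has a -104.6 kcal/mol reaction energy between the separate, relaxed molecules of the two sides, in electronic energy at B3LYP-D3(BJ)/def2-SVP in the gas phase. In the same row as before, the first single point has a -97.9 kcal/mol reaction energy between the separate, relaxed molecules of the two sides, in electronic energy at B3LYP/def2-SVP//B3LYP-D3(BJ)/def2-SVP in the gas phase. The second has a -104.7 kcal/mol reaction energy between the separate, relaxed molecules of the two sides, in electronic energy at B3LYP-D3(BJ)/6-31G(d)//B3LYP-D3(BJ)/def2-SVP in the gas phase. The third has a -103.8 kcal/mol reaction energy between the separate, relaxed molecules of the two sides, in electronic energy at PBE0-D3(BJ)/def2-TZVP//B3LYP-D3(BJ)/def2-SVP in the gas phase. The fourth has a -106.4 kcal/mol reaction energy between the separate, relaxed molecules of the two sides, in electronic energy at ωB97X-D/def2-SVP//B3LYP-D3(BJ)/def2-SVP in the gas phase.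

Now set each barrier beside the value of the geometry's own level, keeping that row. For the first single point, in electronic energy in the gas phase, the change from B3LYP-D3(BJ)/def2-SVP to B3LYP/def2-SVP//B3LYP-D3(BJ)/def2-SVP raises the barrier, counted from the separated molecules, by 11.7 kcal/mol. For the second, in electronic energy in the gas phase, the change from B3LYP-D3(BJ)/def2-SVP to B3LYP-D3(BJ)/6-31G(d)//B3LYP-D3(BJ)/def2-SVP moves the barrier, counted from the separated molecules, by 0.8 kcal/mol: the two values count as about the same. For the third, in electronic energy in the gas phase, the change from B3LYP-D3(BJ)/def2-SVP to PBE0-D3(BJ)/def2-TZVP//B3LYP-D3(BJ)/def2-SVP moves the barrier, counted from the separated molecules, by 0.6 kcal/mol: the two values count as about the same. For the fourth, in electronic energy in the gas phase, the change from B3LYP-D3(BJ)/def2-SVP to ωB97X-D/def2-SVP//B3LYP-D3(BJ)/def2-SVP raises the barrier, counted from the separated molecules, by 4.0 kcal/mol.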